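I start with the rings as drawn: `CO[C:2]1=[CH:3][CH:6]=[CH:1][C@@H:8]1[SiH3:4]` and `N#CC[C:2]1=[CH:3][CH:6]=[CH:1][C@H:8]1[SiH3:4]`. Each ring has five carbons. In each, the silyl group stands on the saturated carbon C8. Next to C8 stands C2, and C2 carries the one group that differs. In the methoxy member, oxygen is bonded directly to C2. In the cyanomethyl member, a methylene carbon stands between C2 and the cyano group.

Now the bonds. Silicon moves from C8 to C2. Si4-C2 forms and Si4-C8 breaks. C8-C1 and C3-C6 rise to double bonds, and C2-C3 and C6-C1 drop to single bonds. So the varied group sits on an atom that gains a bond.

What should that do? The forecaster pictured a transition state with negative charge spreading over the ring carbons. It reasoned that methoxy on C2 would conjugate with the diene and stabilize the reactant. That conjugation would be lost once C2 went tetrahedral. It thought the donor would then push electron density onto a carbon already taking up negative charge. The forecaster expected the cyanomethyl group to offer no such conjugation and to stabilize charge at C2 slightly by mild inductive withdrawal. The forecaster concluded that the cyanomethyl member would have the lower barrier, and that a figure could be set on the gap.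

What follows is electronic energy at ωB97M-V/def2-TZVP on geometries from B3LYP-D3(BJ)/def2-SVP in the gas phase wherever nothing else is named, with each barrier counted from the reactant at its lowest located minimum. The order of the two members: the blind forecast that the cyanomethyl member would have the lower barrier holds: the barrier in electronic energy above the reactant at its lowest located minimum at ωB97M-V/def2-TZVP//B3LYP-D3(BJ)/def2-SVP in the gas phase for the methoxy member, 19.3 kcal/mol, is higher than that for the cyanomethyl member, 13.8 kcal/mol. The blind forecast of 2.5 kcal/mol for the gap by which the cyanomethyl member would lie below the other, both barriers taken in electronic energy above the reactant at its lowest located minimum at ωB97M-V/def2-TZVP//B3LYP-D3(BJ)/def2-SVP in the gas phase, came out 3.0 kcal/mol too small. I fix the effect of the one change: the barrier in electronic energy above the reactant at its lowest located minimum at ωB97M-V/def2-TZVP//B3LYP-D3(BJ)/def2-SVP in the gas phase of the cyanomethyl member lies 5.5 kcal/mol below that of the methoxy member.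

Now I go to the transition states. I take the bond to the carbon that carries the varied group. Si4-C2 at the transition state of the methoxy member, 2.13 Å, is shorter than that bond at the transition state of the cyanomethyl member, 2.17 Å. Then the bond that breaks, at the neighbouring ring carbon. Si4-C8 at the transition state of the cyanomethyl member, 2.18 Å, is shorter than that bond at the transition state of the methoxy member, 2.24 Å.

Lengths alone do not finish the job for me. By bond order is meant the Wiberg bond order in the IAO basis, at B3LYP-D3(BJ)/def2-SVP. How far have the two bonds come? The mean share of their change in bond order that the two forming and breaking bonds have made at the transition state of the cyanomethyl member, 52%, is smaller than that at the transition state of the methoxy member, 60%. Where does each saddle point stand on its path? The transition state of the methoxy member is late, while the transition state of the cyanomethyl member is central. How evenly do the two bonds change? The synchronicity at the transition state of the methoxy member, 0.99, and that at the transition state of the cyanomethyl member, 1.00, are about the same.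

Where does each step end? Both products carry silicon and the varied group on C2. The reaction energy in electronic energy between the separate, relaxed molecules of the two sides at ωB97M-V/def2-TZVP//B3LYP-D3(BJ)/def2-SVP in the gas phase for the cyanomethyl member, 3.1 kcal/mol, is lower than that for the methoxy member, 14.1 kcal/mol.

One more check on the barriers, on the geometries' own footing. The barrier in electronic energy above the reactant at its lowest located minimum at B3LYP-D3(BJ)/def2-SVP in the gas phase for the cyanomethyl member, 15.4 kcal/mol, is lower than that for the methoxy member, 20.9 kcal/mol.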